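What barrier and what transition state belong to the step `C[B:1](C)[C@@H:6]1[CH:9]=[CH:5][CH:4]=[C:3]1c1ccc(C#N)cc1>>C[B:1](C)[C@:3]1(c2ccc(C#N)cc2)[CH:6]=[CH:9][CH:5]=[CH:4]1`?

The forecaster thought that the empty p orbital on boron could engage both ring termini at once in a bridged arrangement. The step drawn here, read from left to right, is a [1,5]-sigmatropic shift of a boryl group around a cyclopentadiene ring.

The structures fix the bookkeeping. The ring has five carbons. In the reactant C6 is its one saturated carbon, bearing a hydrogen and the dimethylboryl group, and the cyanophenyl group stands on C3, a doubly bonded ring carbon. In the product C3 carries both boron and the cyanophenyl group. The B1-C6 bond breaks and B1-C3 forms. C6-C9 and C4-C5 rise to double bonds, and C3-C4 and C5-C9 drop to single bonds.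

The forecaster reasoned that the bridged path should need no charge separation. It argued that conjugation between the aryl ring and the diene would be lost once C3 became saturated and quaternary. It concluded that the product should lie above the reactant. The electron-poor cyanophenyl group should also make C3 less willing to donate into the empty orbital on boron. Both effects were expected to raise the barrier. Since the step should be uphill, the transition state was expected to be displaced toward the product, a late one. The forecaster pictured boron over the ring face between C6 and C3. B1-C3 was expected to be still clearly stretched at that point, and B1-C6 was expected to have lengthened less.

Now to the calculation, which locates a saddle point with a single imaginary frequency of 238i cm-1. The level is ωB97M-V/def2-TZVP//B3LYP-D3(BJ)/def2-SVP in the gas phase and the energies are given in electronic energy, unless something else is named; a barrier is counted from the minimum at the reactant end of the path. On the geometries optimised at B3LYP-D3(BJ)/def2-SVP, the saddle point's and those of the minima on both sides, the barrier in electronic energy above the minimum at the reactant end of the path in the gas phase comes to 9.8 kcal/mol at B3LYP-D3(BJ)/def2-SVP, 10.7 kcal/mol at B3LYP/6-31G(d), 7.5 kcal/mol at PBE0-D3(BJ)/def2-TZVP, 8.8 kcal/mol at ωB97X-D/def2-TZVP and 7.4 kcal/mol at ωB97M-V/def2-TZVP. The blind forecast of 14.0 kcal/mol for the barrier in electronic energy above the minimum at the reactant end of the path at ωB97M-V/def2-TZVP//B3LYP-D3(BJ)/def2-SVP in the gas phase lies 6.6 kcal/mol over the calculated value. The same path ends at the product with a 5.7 kcal/mol reaction energy in electronic energy between the minima at the two ends of the path at ωB97M-V/def2-TZVP//B3LYP-D3(BJ)/def2-SVP in the gas phase.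

The geometry comes next, beginning with the bond that breaks. The path starts from a B1-C6 distance of 1.61 Å at the reactant end of the path and reaches a B1-C6 distance of 1.88 Å at the transition state. The forecast of 1.85 Å for B1-C6 is 0.03 Å shorter than the calculated value and counts as a hit. The bond that forms is the second distance to read, and the optimised saddle point has a B1-C3 distance of 1.76 Å, on the way to a B1-C3 distance of 1.64 Å at the product end of the path. The blind forecast of 2.00 Å for B1-C3 at the transition state is 0.24 Å longer than the calculated value.

The electronic structure of the saddle point completes the answer. Bond orders are Wiberg bond orders in the IAO basis and charges are IAO charges, at B3LYP-D3(BJ)/def2-SVP. The two bonds at boron show a B1-C3 bond order of 0.57 at the transition state and a B1-C6 bond order of 0.44. The ring carries a C6-C9 bond order of 1.37 and a C4-C5 bond order of 1.53. Two of its other bonds show a C3-C4 bond order of 1.18 and a C5-C9 bond order of 1.37.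

For the charges, the path links B1 with a charge of 0.34 e at the reactant end of the path to B1 with a charge of 0.30 e at the transition state. At the carbon that boron leaves, it links C6 with a charge of -0.24 e at the reactant end of the path to C6 with a charge of -0.19 e at the transition state. At the carbon that boron joins, it links C3 with a charge of 0.01 e at the reactant end of the path to C3 with a charge of -0.07 e at the transition state.

The motion across the saddle point divides as follows. B1-C3 makes up 32% of the stretching of the two forming and breaking bonds in the imaginary mode, and B1-C6 makes up 68% of the stretching of the two forming and breaking bonds in the imaginary mode. In terms of progress along the path, B1-C3 has covered 70% of the way to its product bond order at the transition state, and B1-C6 has covered 62% of the way to its product bond order. On average the two forming and breaking bonds stand at 66% of their change in bond order. As to the position of the saddle point on the path, the blind forecast that the transition state would be late holds: this is a late transition state.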